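A: The forecaster saw the two drawn structures, the list of bonds that change, the level and the medium. It saw no number from the calculation. The step is `C=[C:1]1[CH:9]=[C:4]1[C:2](C)(C)C>>C=[C:1]=[C:4]=[CH:9][C:2](C)(C)C`.

B: Read me the reactant as drawn.

A: A ring of three carbons: C1, C9 and C4. C1 carries a methylene group outside the ring, C9 carries a hydrogen, and C4 carries the tert-butyl group through its quaternary carbon C2. The ring double bond is drawn between C9 and C4.

B: And the product?

A: An open chain, `C=[C:1]=[C:4]=[CH:9][C:2](C)(C)C`, with three double bonds in a row. C4 now stands between C1 and C9, and C2 is attached to C9. So C1-C9 breaks, C2-C4 breaks, and C2-C9 forms. The reacting atoms C1, C4, C2 and C9 make a ring of four at the saddle point.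

B: How did the forecaster get from there to a barrier?

A: The forecaster reasoned that opening the small ring would release energy, and that this would reduce the cost of the step. Against that, it reasoned, mistakenly, that a quaternary carbon should be a poor migrating group; tert-butyl is usually among the alkyl groups that migrate best. The forecaster concluded that the alkyl shift would keep the barrier in the range of a small-ring rearrangement.

B: And the geometry?

A: The forecaster pictured C2 bridging the two carbons between which it shifts. It expected the old bond from C2 to be stretched but still bonding, and it expected the new one to be forming but still long. The forecaster judged that the whole arrangement would be central.

B: Then the saddle point. What lengths come out?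

A: The calculation gives 2.12 Å for C2-C9 and 1.89 Å for C2-C4 and 2.59 Å for C1-C9 at the transition state.

B: Before any bond orders, say what you mean by them.

A: Here by bond order is meant the Wiberg bond order in the IAO basis, by charge the IAO charge, at B3LYP-D3(BJ)/def2-SVP on the data set's geometries. On those terms the calculation gives C2-C9 with a bond order of 0.32 at the transition state and C2-C4 with a bond order of 0.51.

B: And the ring bond?

A: The calculation gives C1-C9 with a bond order of 0.16, and C1-C9 has made 87% of its change in bond order. For the neighbouring bond of the old ring it gives C4-C1 with a bond order of 1.81.

B: How does the ring bond compare with the two bonds at C2?

A: On that: at the transition state, C1-C9 is further along than C2-C9, and at the transition state, C1-C9 is further along than C2-C4. Across all three, the three forming and breaking bonds have made 56% of their change in bond order on average at the transition state.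

B: Where does the charge sit?

A: The calculation gives a charge of 0.15 e on C2 and a charge of -0.29 e on C9.

B: Now the energies. What is the convention?

A: In what comes next, barriers are counted from the reactant as the data set optimised it on its own; unless something else is named they are given in electronic energy, in the gas phase, at B3LYP-D3/TZVP. The energies are the RGD1 data set's own, at B3LYP-D3/TZVP; the set assigned the saddle point to this reaction with a trained classifier and reports no path followed from it at a DFT level; bond orders and charges are ours, at B3LYP-D3(BJ)/def2-SVP on the data set's geometries.

B: How high is the climb?

A: The calculation gives a barrier of 69.0 kcal/mol in electronic energy at B3LYP-D3/TZVP in the gas phase (above the reactant as the data set optimised it on its own).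

B: And the balance between the two sides?

A: The calculation gives a reaction energy in electronic energy at B3LYP-D3/TZVP in the gas phase (between the molecules of the two sides, each as the data set optimised it on its own) that comes to -15.2 kcal/mol. For the way back it gives an 84.2 kcal/mol reverse barrier in electronic energy at B3LYP-D3/TZVP in the gas phase (above the product as the data set optimised it on its own).

B: Then item by item. The forming bond?

A: On C2-C9: the blind forecast of 2.15 Å for C2-C9 at the transition state was 0.03 Å too long, which counts as a hit.

B: The breaking bond at C2?

A: On C2-C4: the forecast of 1.90 Å for C2-C4 was 0.01 Å too long, which counts as a hit.

B: The look of the saddle point?

A: On its position: the blind forecast that the transition state would be central holds: the saddle point is central.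

B: And the barrier?

A: On the barrier: the blind forecast of 38.0 kcal/mol for the barrier in electronic energy at B3LYP-D3/TZVP in the gas phase (above the reactant as the data set optimised it on its own) was 31.0 kcal/mol too low.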